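A: In `CCO[C@]1(C)C[C@@H:5]2[CH:8]=[CH:7][C@H:2]1[N:4]=[N:3]2>>CCO[C@]1(C)C[CH:5]=[CH:8][CH:7]=[CH:2]1.[N:3]#[N:4]`, C2 is bonded to the quaternary carbon that bears the ethoxy and methyl groups, while C5 is bonded to a methylene carbon. Neither group stands on a reacting atom itself. The two nitrogens bridge C2 and C5 across a six-membered carbon ring, which also holds the C7-C8 double bond.

B: Which bonds go?

A: C5-N3 and N4-C2 break, so the two nitrogens leave as dinitrogen. C5-C8 and C2-C7 rise to a double bond, and C7-C8 drops to a single bond. As drawn, from left to right, this step is a retro-Diels-Alder loss of dinitrogen from the bicyclic adduct of an azine and an alkene.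

B: What would one expect from the structures alone?

A: The forecaster reasoned that the ethoxy and methyl groups would change the barrier only slightly. It reasoned that two carbon-nitrogen bonds would have to stretch before the cyclic transition state paid back their cost. It expected the bicycle and the unsaturation already in the ring to trim that cost a little. It thought that the bicycle and the new triple bond of dinitrogen would pull the step downhill.

B: How high is the climb, then?

A: Energies are given in electronic energy at ωB97M-V/def2-TZVP//B3LYP-D3(BJ)/def2-SVP in the gas phase and a barrier is counted from the reactant at its lowest located minimum, unless something else is named. The climb comes out as a barrier of 10.6 kcal/mol above the reactant at its lowest located minimum, in electronic energy at ωB97M-V/def2-TZVP//B3LYP-D3(BJ)/def2-SVP in the gas phase. The blind forecast of 36.0 kcal/mol for the barrier in electronic energy above the reactant at its lowest located minimum at ωB97M-V/def2-TZVP//B3LYP-D3(BJ)/def2-SVP in the gas phase proved 25.4 kcal/mol too high.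

B: Does that depend on where the count begins?

A: A second starting point gives a barrier of 8.6 kcal/mol above the minimum at the reactant end of the path, in electronic energy at ωB97M-V/def2-TZVP//B3LYP-D3(BJ)/def2-SVP in the gas phase.

B: And if the structures stay fixed and the method changes?

A: Keeping the structures of the saddle point and of the minima on both sides as B3LYP-D3(BJ)/def2-SVP gave them, the barrier in electronic energy above the reactant at its lowest located minimum in the gas phase is 7.2 kcal/mol at B3LYP-D3(BJ)/def2-SVP, 6.6 kcal/mol at B3LYP/6-31G(d), 6.4 kcal/mol at B3LYP-D3(BJ)/6-31G(d), 12.1 kcal/mol at ωB97X-D/def2-SVP and 10.6 kcal/mol at ωB97M-V/def2-TZVP.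

B: How do these sit against the level that made the geometries?

A: Start with the two on the other basis set. With B3LYP-D3(BJ)/def2-SVP as the reference, B3LYP/6-31G(d)//B3LYP-D3(BJ)/def2-SVP moves the barrier, counted from the reactant at its lowest located minimum, by no more than 0.6 kcal/mol, in electronic energy in the gas phase: the two values count as about the same (this shift includes the effect of dropping the dispersion correction). With B3LYP-D3(BJ)/def2-SVP as the reference, B3LYP-D3(BJ)/6-31G(d)//B3LYP-D3(BJ)/def2-SVP moves the barrier, counted from the reactant at its lowest located minimum, by no more than 0.8 kcal/mol, in electronic energy in the gas phase: the two values count as about the same.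

B: And the other functional on the same basis set?

A: With B3LYP-D3(BJ)/def2-SVP as the reference, ωB97X-D/def2-SVP//B3LYP-D3(BJ)/def2-SVP gives a barrier, counted from the reactant at its lowest located minimum, that is 4.9 kcal/mol higher, in electronic energy in the gas phase.

B: What does a continuum medium do to the barrier?

A: For acetonitrile, at B3LYP-D3(BJ)/def2-SVP, in electronic energy, a conductor-like polarizable continuum model of acetonitrile in place of the gas phase raises the barrier, counted from the reactant at its lowest located minimum, by 2.1 kcal/mol, and at B3LYP-D3(BJ)/def2-SVP, in electronic energy, the SMD (solvation model based on density) continuum model of acetonitrile in place of the gas phase raises the barrier, counted from the reactant at its lowest located minimum, by 2.5 kcal/mol. For toluene, at B3LYP-D3(BJ)/def2-SVP, in electronic energy, a conductor-like polarizable continuum model of toluene in place of the gas phase raises the barrier, counted from the reactant at its lowest located minimum, by 1.2 kcal/mol, and at B3LYP-D3(BJ)/def2-SVP, in electronic energy, the SMD (solvation model based on density) continuum model of toluene in place of the gas phase raises the barrier, counted from the reactant at its lowest located minimum, by 1.2 kcal/mol.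

B: Where does the step land?

A: The step carries a -39.3 kcal/mol reaction energy between the separate, relaxed molecules of the two sides, in electronic energy at ωB97M-V/def2-TZVP//B3LYP-D3(BJ)/def2-SVP in the gas phase. The blind forecast of -47.0 kcal/mol for the reaction energy in electronic energy between the separate, relaxed molecules of the two sides at ωB97M-V/def2-TZVP//B3LYP-D3(BJ)/def2-SVP in the gas phase proved 7.7 kcal/mol too low. It also carries a -42.9 kcal/mol reaction energy between the minima at the two ends of the path, in electronic energy at ωB97M-V/def2-TZVP//B3LYP-D3(BJ)/def2-SVP in the gas phase. Next comes a -40.3 kcal/mol reaction energy between the minima at the two ends of the path, in electronic energy at B3LYP-D3(BJ)/def2-SVP in the gas phase.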